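Which bonds have to break here, and which have to change their order? Read the labels across the arrow: `O=[C:3]1[C@@H:9]2C[C@@H](c3ccncc3)[C@@H:5]([CH:6]=[CH:2]2)[O:8]1>>O=[C:3]=[O:8].c1cc([C@@H]2C[CH:9]=[CH:2][CH:6]=[CH:5]2)ccn1`. As drawn, from left to right, this step is a retro-Diels-Alder loss of carbon dioxide from the bicyclic adduct of a 2-pyrone and an alkene.

The two bonds that have to break are C9-C3 and C5-O8. What do they hold together? The reactant, `O=[C:3]1[O:8][C@@H:5]2[CH:6]=[CH:2][C@H:9]1C[C@H]2c1ccncc1`, is a bicyclic lactone. C3 is its carbonyl carbon, O8 is its ring oxygen, and C9 and C5 are the two bridgehead carbons, each carrying one hydrogen. Three bridges join C9 and C5: the ester link through C3 and O8, the alkene link through C2 and C6, and a saturated link of two carbons. What sits next to the reacting bridgeheads? On the C9 side that saturated link begins with a methylene group. On the C5 side it ends in a carbon that carries a pyridine ring, attached at the position opposite the ring nitrogen.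

What stands on the right of the arrow? Two molecules. One is `O=[C:3]=[O:8]`, carbon dioxide, built from C3, O8 and the carbonyl oxygen. The other is `[CH:2]1=[CH:9]C[C@@H](c2ccncc2)[CH:5]=[CH:6]1`, a cyclohexadiene with six carbons in its ring and the pyridine ring still attached. Does any new bond join two atoms that were apart on the left? None does: the new bonds on the product side are double bonds between atoms that were already neighbours. C9-C2 rises to a double bond, C6-C5 rises to a double bond, and O8-C3 rises to a double bond. C2-C6 drops to a single bond.

Both reaction energies are differences between the separate, relaxed molecules of the two sides, product side less reactant side; energies, geometries and harmonic frequencies alike come from B3LYP-D3(BJ)/def2-SVP, gas phase; throughout this class one molecule becomes two. For this step the calculation gives a reaction energy of -3.5 kcal/mol in electronic energy and of -7.2 kcal/mol with zero-point energy: its correction is -3.7 kcal/mol. Every vibration keeps some energy even at absolute zero, its zero-point energy; two molecules made from one have fewer vibrations together than the one had. Whatever the class, over 8,144 computed steps in which one molecule becomes two, the largest with 24 non-hydrogen atoms, around a median of -3.8 kcal/mol, four in five of the corrections lie from -5.0 kcal/mol to -2.4 kcal/mol; a step of an unknown class can go by this: take 3.8 kcal/mol off its electronic reaction energy, give or take 1.4 kcal/mol. In this one class 384 steps are counted: median correction -3.6 kcal/mol, four fifths of them between -3.8 kcal/mol and -3.1 kcal/mol; this step lies inside that range. On a further step of the class the estimate of the reaction energy with zero-point energy is its electronic reaction energy less 3.6 kcal/mol, give or take 0.5 kcal/mol, that range's farthest reach from its median; such a margin covers the correction alone and says nothing of how accurate either reaction energy is. The coarser rule, worked on this step, gives -7.3 kcal/mol where the calculation has -7.2 kcal/mol: 0.1 kcal/mol apart, inside the coarser rule's margin of 1.4 kcal/mol. Worked with the class's median, -3.5 kcal/mol less 3.6 kcal/mol comes to -7.1 kcal/mol, 0.1 kcal/mol from the computed -7.2 kcal/mol, inside the class's margin of 0.5 kcal/mol; the two estimates are equally close.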